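We stand at the reactant end of the path, and every bond is still as drawn on the left of the reaction: `C[BH-:4](C)[O+:1]=[CH:8]Cc1ccc(F)cc1>>C[B:4](C)[O:1][CH2:8]Cc1ccc(F)cc1`. The step drawn here, read from left to right, is a hydride shift from boron to carbon in the Lewis adduct of a borane and a carbonyl compound.

Let us read the left side slowly. B4 has four neighbours: two methyl groups, H4 and O1. It carries a formal negative charge. O1 carries the formal positive charge and is double-bonded to C8. C8 holds one hydrogen of its own and a methylene group, and that methylene leads on to a six-membered ring with a fluorine para to it.

Now the right side. B4 has three neighbours, the two methyl groups and O1, and no formal charge remains on it or on O1. C8 has four neighbours: O1, its own hydrogen, the methylene and the former H4. So one bond forms, H4-C8, and one breaks, B4-H4, and C8-O1 drops to a single bond. The methyl groups, the methylene and the ring stay as they are in the drawing. H4 is the atom that travels, from B4 to C8, and O1 is the link between those two atoms.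

What we want from the calculation is a walk along this path with H4 in view, and that walk needs two conventions. For the energies, energies are given in electronic energy at B3LYP-D3(BJ)/def2-SVP in the gas phase, unless something else is named, and a barrier is counted from the minimum at the reactant end of the path. For the bonds, bond orders are Wiberg bond orders in the IAO basis and charges are IAO charges.

Take the distance from H4 to C8 and the bond B4-H4: at 1% of the stretch of the path in which the bonds change the electronic energy at B3LYP-D3(BJ)/def2-SVP in the gas phase is 10.3 kcal/mol above the minimum at the reactant end of the path, with H4-C8 at 2.11 Å (bond order 0.04), B4-H4 at 1.23 Å (0.88).

Where does the transition state lie? The transition state lies at 18% of the stretch of the path in which the bonds change.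

How high does it stand? The calculation gives a barrier in electronic energy above the minimum at the reactant end of the path at B3LYP-D3(BJ)/def2-SVP in the gas phase that comes to 10.9 kcal/mol. Beside it stands a barrier in electronic energy above the minimum at the reactant end of the path at ωB97M-V/def2-TZVP//B3LYP-D3(BJ)/def2-SVP in the gas phase that comes to 10.0 kcal/mol.

How much of the change in bond order has been made at the transition state? The two forming and breaking bonds have made 13% of their change in bond order at the transition state, on average: by that measure (under 40% early, over 60% late) it is early; where it lies on the way, in per cent of the stretch, is another measure.

The path runs in one stage.

We look again at H4 and its two partners, C8 and B4: at 74% of the stretch of the path in which the bonds change the electronic energy at B3LYP-D3(BJ)/def2-SVP in the gas phase is 16.2 kcal/mol below the minimum at the reactant end of the path, with H4-C8 at 1.15 Å (bond order 0.76), B4-H4 at 1.67 Å (0.14). The point at 74% of that stretch is not the path's end: its energy stands 32.3 kcal/mol above the minimum at the product end of the path. The step as drawn has a -48.5 kcal/mol reaction energy in electronic energy between the minima at the two ends of the path at B3LYP-D3(BJ)/def2-SVP in the gas phase.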